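Each of the two ketenes, `O=[C:7]=[CH:5]F` in the fluoro member and `CC[CH:5]=[C:7]=O` in the ethyl member, meets the same aldehyde, `[O:8]=[CH:9]c1cc(F)cc(F)c1`. The terminal ketene carbon C5 carries the one group that differs, a fluorine atom or an ethyl group, while the central carbon C7 bears the ketene oxygen. On the aldehyde side, C9 carries the difluorophenyl ring and O8 is the carbonyl oxygen. The varied group sits on an atom that gains a bond. C5-C9 forms and C7-O8 forms, while C5-C7 drops to a single bond and C9-O8 drops to a single bond. The products, `O=C1O[C@@H](c2cc(F)cc(F)c2)[C@H]1F` and `CC[C@@H]1C(=O)O[C@@H]1c1cc(F)cc(F)c1`, each contain a four-membered lactone ring.

The forecaster reasoned that a strongly withdrawing fluorine would make C7 a better acceptor for O8. It expected a fluorine on the terminal carbon to push the ketene uphill relative to the lactone. A weakly donating ethyl group should make C7 less electrophilic toward O8. The forecaster concluded that the fluoro member would have the lower barrier and guessed a size for the gap.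

What follows is electronic energy at ωB97M-V/def2-TZVP on geometries from B3LYP-D3(BJ)/def2-SVP in the gas phase wherever nothing else is named, with each barrier counted from the separated molecules. The blind forecast that the fluoro member would have the lower barrier holds: the barrier in electronic energy above the separated molecules at ωB97M-V/def2-TZVP//B3LYP-D3(BJ)/def2-SVP in the gas phase for the ethyl member, 24.0 kcal/mol, is higher than that for the fluoro member, 13.3 kcal/mol. The blind forecast of 4.0 kcal/mol for the gap by which the fluoro member would lie below the other, both barriers taken in electronic energy above the separated molecules at ωB97M-V/def2-TZVP//B3LYP-D3(BJ)/def2-SVP in the gas phase, came out 6.7 kcal/mol too small. For the two groups on C5, the calculation finds that the barrier in electronic energy above the separated molecules at ωB97M-V/def2-TZVP//B3LYP-D3(BJ)/def2-SVP in the gas phase of the ethyl member lies 10.7 kcal/mol above that of the fluoro member.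

The transition states come next. The varied group stands on C5. The next bond to ask about is C5-C9. In the optimised structures, C5-C9 at the transition state of the fluoro member, 2.45 Å, is longer than that bond at the transition state of the ethyl member, 2.40 Å. The bond orders are of Wiberg's kind, in the IAO basis, at B3LYP-D3(BJ)/def2-SVP. On that measure, C5-C9 has made 22% of its change in bond order at the transition state of the fluoro member, and C5-C9 has made 27% of its change in bond order at the transition state of the ethyl member.

Then comes C7-O8, the bond that joins the aldehyde oxygen to the central ketene carbon. The computed structures show that C7-O8 at the transition state of the fluoro member, 1.80 Å, is longer than that bond at the transition state of the ethyl member, 1.74 Å, and the share of its change in bond order that C7-O8 has made at the transition state of the ethyl member, 45%, is larger than that at the transition state of the fluoro member, 39%. The transition state is early in both members.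

For the whole step from ketene and aldehyde to lactone, the calculation shows that the reaction energy in electronic energy between the separate, relaxed molecules of the two sides at ωB97M-V/def2-TZVP//B3LYP-D3(BJ)/def2-SVP in the gas phase for the fluoro member, -41.6 kcal/mol, is lower than that for the ethyl member, -32.7 kcal/mol. A second pair of computed barriers completes the comparison: the barrier in electronic energy above the separated molecules at B3LYP-D3(BJ)/def2-SVP in the gas phase for the fluoro member, 8.1 kcal/mol, is lower than that for the ethyl member, 19.0 kcal/mol.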